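The alkyne `Fc1cc(F)cc([C:3]#[CH:8])c1` carries an aryl group on C3, a phenyl ring with a fluorine atom at both meta positions, while C8 is the terminal carbon with its own hydrogen. In the sulfenic acid `C[S:9][OH:6]`, a methyl group stands on S9, and the hydroxyl group consists of O6 and H6. The product drawn is `C[S@:9]([C:3](c1cc(F)cc(F)c1)=[CH2:8])=[O:6]`. The step drawn here, read from left to right, is a syn addition of a sulfenic acid to an alkyne over five centres, giving the vinyl sulfoxide.

The five centres are C3, C8, H6, O6 and S9. On the product side C8-H6 and C3-S9 are new bonds, and O6-H6 is gone. H6 is bonded to O6 in the acid and to C8 in the product. Sulfur is bonded to C3, the carbon that bears the aryl group, and hydrogen to the terminal carbon C8. C8-C3 is drawn triple in the alkyne and double in the product. C8 ends as a methylene end, holding the former H6 and the hydrogen that it had in the alkyne. The bond between sulfur and oxygen is drawn single in the acid and double in the sulfoxide. In the product S9 is a stereocentre, drawn with one defined configuration. Every atom of the two reactants appears in the product, and no side product is drawn.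

In this class two molecules become one; for both reaction energies the reactant side's energy is taken off the product side's: a difference between the separate, relaxed molecules of the two sides; the geometries, the harmonic frequencies and the energies all come from one level, B3LYP-D3(BJ)/def2-SVP in the gas phase. The correction of this step is +2.7 kcal/mol: its reaction energy is -27.1 kcal/mol in electronic energy and -24.4 kcal/mol with zero-point energy. The correction is a change in zero-point energy, the energy that every vibration keeps even at absolute zero: two molecules end as one, so free motion has turned into further vibrations, and the product side holds more zero-point energy. Class aside, over 22,029 computed steps in which two molecules become one, none larger than 28 non-hydrogen atoms, around a median of +4.5 kcal/mol, four in five of the corrections lie from +3.4 kcal/mol to +5.6 kcal/mol; for a similar step of a class not counted here: add 4.5 kcal/mol to its electronic reaction energy; margin 1.1 kcal/mol. That margin comes from the classes counted, most of them cycloadditions, and holds less often outside them. The 289 steps counted for this class have their median correction at +2.9 kcal/mol, and four in five of the corrections lie between +2.7 kcal/mol and +3.1 kcal/mol; the step told here stands at the lower end of that range. To estimate the reaction energy with zero-point energy of a further step of this class, add 2.9 kcal/mol to its electronic reaction energy and allow 0.2 kcal/mol, as far as that range reaches from the median; it is the correction's spread that the margin measures: how accurate the reaction energy is at this level is another matter. Here the rule by the count of molecules yields -22.6 kcal/mol and the calculation -24.4 kcal/mol: a gap of 1.8 kcal/mol, outside that rule's margin of 1.1 kcal/mol. By the class's rule the estimate is -27.1 kcal/mol plus 2.9 kcal/mol, or -24.2 kcal/mol: a gap of 0.2 kcal/mol to the computed -24.4 kcal/mol, inside that rule's margin of 0.2 kcal/mol; of the two the class's rule lands nearer.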